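A: Read the reactant `C[C:2](=[C:3]=O)[CH:6](C)N` as drawn. C2 bears a methyl group and is doubly bonded to C3, which is doubly bonded to oxygen. C2 is also singly bonded to C6, and C6 bears a methyl group, an amino group and H6.

B: And the product?

A: `C/[C:2]([CH:3]=O)=[C:6](\C)N`. The former H6 stands on C3, which is now an aldehyde carbon. The amino group and the methyl group remain on C6.

B: Which bonds change between the two drawings?

A: C6-H6 breaks and C3-H6 forms. C2-C3 drops to a single bond, and C6-C2 rises to a double bond. The reacting atoms C2, C3, C6 and H6 form a ring of four atoms at the transition state.

B: What would one expect from that, with no number at hand?

A: The forecaster reasoned that a four-membered ring gives the bridging hydrogen poor overlap, so that a shift of this kind should be costly. It thought two features would soften that. C3 was thought to be electrophilic, so that H6 could go over with hydride character. The forecaster argued that the lone pair of the amino group would steady positive charge building on C6. It expected the product to be steadied by conjugation from the amino group to the carbonyl group, and it reasoned that this would make the transition state reactant-like.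

B: And for the geometry?

A: The forecaster expected the forming bond to be still long and the breaking bond to be stretched only moderately. It also expected the breaking bond to be further along than the forming one in bond order.

B: Then the saddle point. How long are the two bonds to H6 there?

A: The calculation gives this comparison: C6-H6 at the transition state, 1.58 Å, is longer than C3-H6, 1.38 Å.

B: On the breaking bond, what of the forecast?

A: On C6-H6: the blind forecast of 1.35 Å for C6-H6 at the transition state is 0.23 Å shorter than the calculated value.

B: And the forming one?

A: On C3-H6: the forecast of 1.50 Å for C3-H6 is 0.12 Å longer than the calculated value and counts as a hit.

B: Lengths are one gauge. What do the bond orders say, and of what kind are they?

A: A word on definitions: the bond orders are of Wiberg's kind, in the IAO basis and the charges are IAO charges, at B3LYP-D3(BJ)/def2-SVP on the data set's geometries. The calculation gives C6-H6 with a bond order of 0.34 at the transition state and C3-H6 with a bond order of 0.48.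

B: How far has each come between the reactant's value and the product's?

A: As shares of change: C6-H6 has made 63% of its change in bond order at the transition state, and C3-H6 has made 52% of its change in bond order.

B: Does that decide between them?

A: On the two changing bonds: the blind forecast that C6-H6 would be further along than C3-H6 at the transition state has the numbers leaning in its favour: they put C6-H6 ahead, though not by enough on every measure for a firm call.

B: Where does the saddle point stand between the two sides?

A: By the calculation, the saddle point is central; on average the two forming and breaking bonds stand at 58% of their change in bond order at the transition state. For these bonds, that is later than the reactant-like transition state that the forecaster expected.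

B: What of the carbon skeleton there?

A: The calculation gives C2-C3 with a bond order of 1.52 and C6-C2 with a bond order of 1.03.

B: The forecaster spoke of hydride character. Which charges sit on the three atoms?

A: The calculation gives a charge of 0.00 e on H6, a charge of 0.27 e on C3 and a charge of 0.22 e on C6.

B: Now the energies. Under which convention?

A: The convention is this: unless something else is named, an energy here is an electronic energy at B3LYP-D3/TZVP in the gas phase, and a barrier is counted from the reactant as the data set optimised it on its own. The saddle point and the energies, at B3LYP-D3/TZVP, come from the RGD1 data set, which assigned the saddle point to this reaction with a trained classifier and reports no path followed from it at a DFT level; ours, on the data set's geometries, are the bond orders and charges, at B3LYP-D3(BJ)/def2-SVP. The data set lists this step in the opposite direction: the side told here as the reactant is the one that it lists as the product, and the barrier told here is counted from the data set's own energies of the saddle point and of that side.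

B: How high is the barrier?

A: The calculation gives a 44.5 kcal/mol barrier in electronic energy at B3LYP-D3/TZVP in the gas phase (above the reactant as the data set optimised it on its own).

B: And the forecast on it?

A: On the barrier: the blind forecast of 50.0 kcal/mol for the barrier in electronic energy at B3LYP-D3/TZVP in the gas phase (above the reactant as the data set optimised it on its own) lies 5.5 kcal/mol over the calculated value.

B: How do the two sides compare?

A: The calculation gives a reaction energy of -19.3 kcal/mol in electronic energy at B3LYP-D3/TZVP in the gas phase (between the molecules of the two sides, each as the data set optimised it on its own).

B: And the way back?

A: For the back reaction the calculation gives a reverse barrier of 63.8 kcal/mol in electronic energy at B3LYP-D3/TZVP in the gas phase (above the product as the data set optimised it on its own).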